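On the left of `[H]/N=N\[CH:3]([OH:9])[CH2:5]C>>C[CH3:5].[H]/N=N\[CH:3]=[O:9]`, C3 carries four different groups: a hydroxyl group, a hydrogen, a diazenyl group and an ethyl group. The hydroxyl group is O9 with its hydrogen H9. The ethyl group joins C3 through its methylene carbon C5, which bears two hydrogens and the methyl end. The diazenyl group is a nitrogen-nitrogen double bond with one hydrogen on its terminal nitrogen, and its other nitrogen is bonded straight to C3. The drawing shows one neutral open-chain molecule on the left and two neutral molecules on the right. Its class: steps of two public data sets, computed anew, in which bonds between the same elements form, break and change their order in the same pattern. Four atoms carry the whole change: C3, C5, O9 and H9. H9-O9 breaks and C5-H9 forms, which takes the hydroxyl hydrogen from oxygen to the methylene carbon. C5-C3 breaks in the same step, and C3-O9 rises to a double bond. Two bonds break, one forms, and one molecule becomes two. At the saddle point the reacting atoms C3, O9, H9 and C5 form a ring of four atoms. On the product side, C5 bears three hydrogens and the methyl group, and that molecule is ethane, `CC`. C3 is now the carbonyl carbon of a formyl group on the diazenyl nitrogen, in `[H]/N=N\[CH:3]=[O:9]`, and O9 is its carbonyl oxygen. The diazenyl group, the hydrogen on C3 and the methyl group stand on the same atoms on both sides of the arrow. The geometries come from B3LYP-D3(BJ)/def2-SVP; the barriers, electronic energies in the gas phase, count from the minimum at the reactant end of the path. This step's barrier reads 89.8 kcal/mol at B3LYP/def2-SVP and 89.6 kcal/mol at B3LYP-D3(BJ)/def2-SVP, a move by -0.2 kcal/mol. Among the 194 steps of its class computed alike the median move is 0.0 kcal/mol; between -0.4 kcal/mol and +0.4 kcal/mol lie eight of ten: this step lies inside that span. Between B3LYP/def2-SVP and B3LYP-D3(BJ)/def2-SVP the class's median move is small, 0.0 kcal/mol: on a next step of this class computed alike it is the allowance that counts: 0.4 kcal/mol around the barrier at B3LYP/def2-SVP with the median added, as in eight of ten or more of these steps. For this step too the sum came within the allowance: 89.8 kcal/mol, 0.2 kcal/mol from its barrier at B3LYP-D3(BJ)/def2-SVP; taken as it is, the barrier at B3LYP/def2-SVP misses that at B3LYP-D3(BJ)/def2-SVP by 0.2 kcal/mol; this step is itself among the 194 steps counted.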